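`Br[C:4]#[N+:9][O-:5].CO/[CH:3]=[CH:8]/C=O`

The bonds to be made are C4-C3 and O5-C8; no bond breaks as drawn, and in the same step C3-C8 drops to a single bond while C4-N9 goes from a triple to a double bond. The whole change is written `Br[C:4]#[N+:9][O-:5].CO/[CH:3]=[CH:8]/C=O>>CO[C@H:3]1[C:4](Br)=[N:9][O:5][C@@H:8]1C=O`.

One partner is `[O-][N+]#CBr`, labelled `Br[C:4]#[N+:9][O-:5]`: a chain of C4, N9 and O5 with a bromine atom on C4 as its single substituent. C4 is triple-bonded to N9, which carries a formal positive charge. N9 is also bonded to O5, which carries a formal negative charge. The two ends of this chain, C4 and O5, are the atoms that take up new bonds, and N9 takes up none.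

The other partner is `CO/C=C/C=O`, labelled `CO/[CH:3]=[CH:8]/C=O`: an aldehyde with a carbon-carbon double bond between C3 and C8. Each of these two carbons holds one hydrogen and one further group. C3 bears a methoxy group, attached through its oxygen, and C8 bears the formyl group, attached through its carbon. As drawn, the two groups stand (E) across the double bond.

The product, `CO[C@H]1C(Br)=NO[C@@H]1C=O`, is an isoxazoline, a five-membered ring in which one oxygen and one nitrogen are bonded to each other. Labelled, it is `CO[C@H:3]1[C:4](Br)=[N:9][O:5][C@@H:8]1C=O`, and the path round the ring runs from O5 to N9, C4, C3, C8 and back to O5. The bromine stays on C4, which is now double-bonded to N9. The methoxy group stays on C3, now a ring carbon between C4 and C8, so the bromine and the methoxy group stand on neighbouring ring atoms. The formyl group stays on C8, the ring carbon bonded to O5, and its carbon-oxygen double bond is unchanged. N9 and O5 carry no formal charge in the product, and C3 and C8 are drawn as stereocentres, each still holding its hydrogen.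

40 reactions that we have computed ourselves make up a card of this reaction's class: each, as drawn, a 1,3-dipolar cycloaddition of a nitrile oxide to an alkene, each with a path that joins its two ends; all of them pair a nitrile oxide with an (E)-1,2-disubstituted alkene, come from parent structures in which the group on the nitrile oxide's carbon and the (E) group on the beta carbon of the enal are varied, and have 9 to 11 non-hydrogen atoms in all. A barrier counts from the separated molecules; all energies are electronic, at ωB97M-V/def2-TZVP//B3LYP-D3(BJ)/def2-SVP in the gas phase. Eight of ten barriers of the card lie between 8.7 kcal/mol and 16.8 kcal/mol; the median is 11.9 kcal/mol. The card's test on itself: each member is left out in turn and given the median of the others; the mean absolute error is 2.6 kcal/mol, and 45% of the estimates lie within two kcal/mol. Made without this reaction, the estimate is 11.8 kcal/mol. Its calculated barrier is 14.5 kcal/mol. Against the card's middle eight tenths this barrier lies inside the span. At 2.7 kcal/mol too low, the estimate's miss is about as large as the card's mean error of 2.6 kcal/mol. At the saddle point, for C4-C3 the card's middle eight tenths run from 2.07 Å to 2.26 Å, the card's estimate is 2.17 Å, the calculated length 2.11 Å; for O5-C8 the card's middle eight tenths run from 2.21 Å to 2.47 Å, the card's estimate is 2.35 Å, the calculated length 2.36 Å. Judged by how far the bond changes have come, the transition state is early.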